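How do I think this step through from the drawing alone, and how high is its barrier?

Look at what sits around the reacting atoms: `C[C:11]([CH:3]=[CH2:7])([O:6][c:1]1c(c[cH:2][c:5]([cH:9]1)[C@@]1(CC[C@@H](C(C)(O)C)O1)C)C)C>>[C@H:9]1([CH2:7][CH:3]=[C:11](C)C)[C:1](=[O:6])C(C)=C[CH:2]=[C:5]1[C@@]1(CC[C@H](O1)C(O)(C)C)C`. On the left, O6 links C1 of the benzene ring to C11. C11 carries two methyl groups and a vinyl group made of C3 and C7, with C7 as its terminal methylene. The ring carbon on one side of C1 bears a methyl group. On the other side stands C9, which holds a hydrogen. Next to C9 comes C5, which carries a saturated five-membered ring with one oxygen, and C2 is the ring neighbour of C5 on its far side.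

The step is a Claisen shift of an allyl aryl ether.

Now compare the two sides. C7-C9 forms and C11-O6 breaks, so the chain moves from the oxygen onto C9. The drawn product shows the rest. O6-C1 rises to a double bond, which makes a ketone, while C1-C9 and C9-C5 each drop to a single bond. C5-C2 turns into a double bond. In the chain, C3-C11 becomes double and C7-C3 becomes single.

That leaves the open questions. How long are the forming and breaking bonds at the saddle point? What are their bond orders? What is the barrier, and where does the step finish in energy?

Take the lengths. The saddle point has 2.18 Å for C7-C9 and 2.13 Å for C11-O6 in the transition state. Beside these stand a C11-O6 distance of 1.44 Å at the path's reactant end and a C7-C9 distance of 1.57 Å at the path's product end.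

Now a word on terms: bond orders are Wiberg values, taken from GFN2-xTB. The two reacting bonds show a bond order of 0.33 for C7-C9 at the saddle and a bond order of 0.26 for C11-O6.

And the bonds that are neither made nor broken? Around the ring there are a bond order of 1.44 for O6-C1 and a bond order of 1.54 for C5-C2. In the chain we find a bond order of 1.41 for C3-C11 and a bond order of 1.48 for C7-C3.

So we arrive at the energies. For these, barriers start from the reactant-side minimum, in gas-phase electronic energy, except where stated. The energies and geometries stem from OrbMol v2, which is a neural network potential.

This step carries a barrier that comes to 35.7 kcal/mol. The path started from a single starting conformer.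

The product side comes with a reaction energy that comes to 9.4 kcal/mol from one end of the path to the other. The potential mimics ωB97M-V in def2-TZVPD. To match DFT on steps of this kind, the energy of the saddle point was lowered by three tenths of a kcal/mol.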